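In `C(#N)c1cn(c2c1cc(cc2)-c1sc(c(C(F)(F)F)n1)[C:8](=O)[O-:7])C(C)C.[CH3:9][Br:3]>>c1(C#N)c2c(ccc(c2)-c2nc(C(F)(F)F)c([C:8](=O)[O:7][CH3:9])s2)n(C(C)C)c1.[Br-:3]` two bonds have to change: O7-C9 forms and C9-Br3 breaks. In the reactants O7 carries the negative charge and C9 is bonded to Br3; in the products O7 is bonded to both C8 and C9, and Br3 carries the negative charge. The carboxylate group is attached to a five-membered ring of sulfur, nitrogen and three carbons. The change drawn is a displacement of halide from an alkyl halide by a carboxylate.

A sceptic asks what "the barrier" of this step refers to. Which kind of energy is meant? Counted from which zero? How much does the number depend on each choice? None of these can be answered until a convention is fixed. Here, gas-phase electronic energy is meant, counted from the separate molecules, unless noted. Behind both geometries and energies stands a neural network potential, OrbMol v2.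

So how high is the saddle point under that convention? The step carries a 4.9 kcal/mol barrier, in electronic energy, above the separated molecules. The barrier rests on a single starting conformer.

Electronic energy is one kind among several, so what has to be known next is what free energy makes of the same saddle point. Free energy (low modes after Grimme, 298 K, 1 atm) instead of electronic energy lifts the barrier from the separate molecules by 12.1 kcal/mol. The step then shows a 17.0 kcal/mol barrier, in free energy, above the separate molecules. In this treatment of low modes, each vibration's entropy lies between that of a harmonic oscillator and that of a free rotor, the softer vibrations lying closer to the rotor, while zero-point energy and enthalpy stay harmonic.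

The zero is open to the same question. What happens to the number when the zero moves to the two partners as a pair? The electronic barrier is 10.4 kcal/mol higher from the two partners' complex than from the separated molecules. On this second zero the saddle point stands at a 15.3 kcal/mol barrier, in electronic energy, above the complex of the two partners. And in free energy? There the step has a 16.6 kcal/mol barrier, in free energy, above the partners' complex. The potential was trained to match ωB97M-V in def2-TZVPD.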